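I start with the ring of five reacting atoms at the saddle point of `[N-:8]=[N+:3]=[O:9].COC[CH:5]=[C:4](C)C>>COC[C@@H:5]1[N:8]=[N:3][O:9][C:4]1(C)C`. As drawn, from left to right, this step is a 1,3-dipolar cycloaddition of nitrous oxide to an alkene.

Now I read the partners. In `[N-:8]=[N+:3]=[O:9]`, N8 is the end nitrogen, N3 is the central nitrogen and O9 is the oxygen at the other end. In `COC[CH:5]=[C:4](C)C`, C4 carries two methyl groups, while C5 carries one hydrogen and the methoxymethyl chain. C4 and C5 share the double bond. I join the ends of one partner to the ends of the other. O9-C4 is a new bond. N8-C5 is a new bond. That makes two bonds that form, and no atom leaves. C4-C5 drops to a single bond. O9-N3 drops to a single bond. I commit to that reading of the drawing.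

Next I need the levels. The saddle point and the minima on both sides were optimised at B3LYP-D3(BJ)/def2-SVP. Every other level is a single point on those geometries. I take one functional after another, then one basis set after another. What barrier does the geometry's own level give? What do the other two levels give? How far does each stand from the geometry's own level?

I fix the convention now. The setting, unless another is named: electronic energy, B3LYP-D3(BJ)/def2-SVP, the gas phase, with a barrier measured from the separated molecules. For this step, the calculation arrives at a 21.3 kcal/mol barrier in electronic energy above the separated molecules at B3LYP-D3(BJ)/def2-SVP in the gas phase. The next level puts the saddle point at a 26.0 kcal/mol barrier in electronic energy above the separated molecules at ωB97X-D/def2-SVP//B3LYP-D3(BJ)/def2-SVP in the gas phase. The level after that gives a 30.5 kcal/mol barrier in electronic energy above the separated molecules at ωB97X-D/def2-TZVP//B3LYP-D3(BJ)/def2-SVP in the gas phase.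

What about the two sides of the step? I keep the same order of levels. I begin with a -11.7 kcal/mol reaction energy in electronic energy between the separate, relaxed molecules of the two sides at B3LYP-D3(BJ)/def2-SVP in the gas phase. The next entry is a -16.1 kcal/mol reaction energy in electronic energy between the separate, relaxed molecules of the two sides at ωB97X-D/def2-SVP//B3LYP-D3(BJ)/def2-SVP in the gas phase. I end this list with a -11.2 kcal/mol reaction energy in electronic energy between the separate, relaxed molecules of the two sides at ωB97X-D/def2-TZVP//B3LYP-D3(BJ)/def2-SVP in the gas phase.

Now I set each barrier against the geometry's own level, in that same order. With B3LYP-D3(BJ)/def2-SVP as the reference, ωB97X-D/def2-SVP//B3LYP-D3(BJ)/def2-SVP gives a barrier, counted from the separated molecules, that is 4.7 kcal/mol higher, in electronic energy in the gas phase. Then I take the last level. With B3LYP-D3(BJ)/def2-SVP as the reference, ωB97X-D/def2-TZVP//B3LYP-D3(BJ)/def2-SVP gives a barrier, counted from the separated molecules, that is 9.2 kcal/mol higher, in electronic energy in the gas phase.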